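`CC(C)(C)[C:9](=[CH2:6])[CH2:1][O:7][S@@:2](C)=O`

The bonds in question are C6-S2 and C1-O7, in `CC(C)(C)[C:9](=[CH2:6])[CH2:1][O:7][S@@:2](C)=O>>CC(C)(C)[C:9]([CH2:6][S@:2](C)(=O)=[O:7])=[CH2:1]`. As drawn, from left to right, this step is a [2,3] rearrangement of an allyl sulfinate to an allyl sulfone.

What is the reactant? Its central carbon, C9, bears a tert-butyl group, a double bond to the terminal methylene C6 and a single bond to the methylene C1. C1 carries O7, and O7 is bonded to S2, a sulfur that also bears a methyl group and another oxygen held by a double bond. S2 has three partners here and is drawn with a defined configuration.

Which bonds change on the way to the product? C6-S2 forms and C1-O7 breaks. C9-C1 rises to a double bond, C6-C9 drops to a single bond, and O7-S2 rises to a double bond. S2 then has four partners: C6, the methyl group and two doubly bonded oxygens.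

What do the reacting atoms form at the saddle point? C6, C9, C1, O7 and S2 make up a ring of five atoms.

The barriers told here are electronic energies, all at B3LYP-D3(BJ)/def2-SVP; the zero of every barrier is the reactant at its lowest located minimum; no structure was relaxed in a solvent model: each such model acts on the gas-phase geometries as they are.

This step has a barrier of 32.1 kcal/mol in a conductor-like polarizable continuum model of acetonitrile and one of 32.6 kcal/mol in the SMD (solvation model based on density) continuum model of acetonitrile, a shift of +0.5 kcal/mol with the change of model.

Across the 96 steps counted in this class, the barrier shifts by a median of +0.5 kcal/mol, in eight of ten steps by +0.3 kcal/mol to +0.9 kcal/mol; this step is one of the counted; it lies within that span.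

As for a further step of this class, the estimate of the barrier in the SMD model of acetonitrile is the value in the conductor-like model of acetonitrile plus 0.5 kcal/mol; that estimate has a margin of 0.4 kcal/mol (so far does the span reach from its median); what the margin covers is the shift's spread among the counted steps, not a model's error; more than half of the median shift is margin here (0.4 kcal/mol of 0.5 kcal/mol): the direction carries to a further step, the size much less so.

For the step at hand, 32.1 kcal/mol plus 0.5 kcal/mol gives 32.6 kcal/mol, the very value computed in the SMD model of acetonitrile, to the tenth; the barrier in the conductor-like model of acetonitrile, left as it is, lies 0.5 kcal/mol from the value computed in the SMD model of acetonitrile.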